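`CCC[C:9]#[N+:3][S-:4].CS[CH:1]=[CH2:2]>>CCC[C:9]1=[N:3][S:4][CH2:2][C@@H:1]1SC`

`CCC[C:9]#[N+:3][S-:4].C[CH:1]=[CH2:2]>>CCC[C:9]1=[N:3][S:4][CH2:2][C@@H:1]1C`

As drawn, from left to right, either reaction is a 1,3-dipolar cycloaddition of a nitrile sulfide to an alkene.

In the methylthio member and the methyl member alike, the dipole is the same molecule: a nitrile sulfide with a propyl chain on C9, in which C9 is joined to N3 by a triple bond and N3 to the terminal sulfur S4, with the positive formal charge on N3 and the negative one on S4. The partner in each is a terminal alkene whose double bond runs between C1 and C2, with C2 a methylene end. The bond C9-C1 forms and the bond S4-C2 forms, in the same step, and neither reaction breaks any bond outright. C1-C2 drops to a single bond, and C9-N3, a triple bond in the drawn dipole, stands as a double bond in the product. The methylthio member has a methylthio group on C1, attached through its sulfur; the methyl member has a methyl group on that same atom. The changed group sits directly on an atom that takes on a new bond, C1 being one end of C9-C1. Each product is a five-membered ring of three carbons, one nitrogen and one sulfur. In each, the propyl chain remains on C9 and C1 carries the changed group.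

Which barrier is the lower is said only for gaps over 1.0 kcal/mol; each structure is the one optimised at B3LYP-D3(BJ)/def2-SVP, whatever the level of its energy; the two barriers have the same kind of zero: the separated molecules; the kind of energy and the medium stay the same throughout: electronic energy, in the gas phase.

At B3LYP/def2-SVP one finds a barrier of 15.8 kcal/mol for the methylthio member and of 14.3 kcal/mol for the methyl member; the methyl member's is the lower by 1.5 kcal/mol.

For the methylthio member the barrier at B3LYP-D3(BJ)/def2-SVP is 5.6 kcal/mol, for the methyl member it is 6.1 kcal/mol, a gap of 0.5 kcal/mol: too close to call.

Set against B3LYP/def2-SVP, B3LYP-D3(BJ)/def2-SVP moves the methylthio member's barrier by -10.2 kcal/mol and the methyl member's by -8.2 kcal/mol; the methyl member's barrier less the methylthio member's makes a gap of -1.5 kcal/mol before the change and of +0.5 kcal/mol after, a move of 2.0 kcal/mol.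

Across 522 counted pairs of 364 reactions in this class, the same change of level moves a barrier by 9.3 kcal/mol in the median and a pair's gap by 0.6 kcal/mol, sizes without sign; eight of ten gaps move by 1.8 kcal/mol or less; 317 of the pairs have a gap that is called at B3LYP/def2-SVP: at B3LYP-D3(BJ)/def2-SVP the order is kept in 227 of these, turned round in 8 and too close to call in 82; this pair is among those counted.

As for a further pair of this class, carry the gap over from B3LYP/def2-SVP to B3LYP-D3(BJ)/def2-SVP unchanged and allow 1.8 kcal/mol, which covers eight cases of ten; a single barrier is another matter: its median move, 9.3 kcal/mol, is at least twice the gap's, 0.6 kcal/mol; these numbers are on the change of level alone, not on how true either level is.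

Here the gap moves by 2.0 kcal/mol, which is beyond the allowance of 1.8 kcal/mol; and the order that is called at B3LYP/def2-SVP cannot be called at B3LYP-D3(BJ)/def2-SVP.

How often such an estimate holds was counted on some computed cases of the class; for further cases it may hold less often.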